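Asked of the step `CC(=O)[CH:9]=[N+:7]=[N-:3].C/[N:8]=[CH:6]/CCC#N>>CC(=O)[C@@H:9]1[N:7]=[N:3][N:8](C)[C@H:6]1CCC#N`: which molecules meet, which bonds are new, and how are its two reaction energies related?

The ring in which the bonds change runs C9, N7, N3, N8, C6 and closes with five atoms. As drawn, from left to right, this step is a 1,3-dipolar cycloaddition of a diazo compound to an imine.

The diazo compound is `CC(=O)[CH:9]=[N+:7]=[N-:3]`. It supplies three ring atoms: the diazo carbon C9, which carries an acetyl group, the central nitrogen N7, with a formal plus charge, and the terminal nitrogen N3, with a formal minus charge. The imine is `C/[N:8]=[CH:6]/CCC#N`, and it supplies the other two ring atoms, C6 and N8. Its methyl group stands on N8 and its cyanoethyl chain on C6, drawn on opposite sides of the double bond between these atoms.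

The product `CC(=O)[C@@H:9]1[N:7]=[N:3][N:8](C)[C@H:6]1CCC#N` is a single molecule, a triazoline. Two bonds form: C9-C6 links the diazo carbon to the imine carbon, and N3-N8 links the terminal nitrogen to the imine nitrogen. C9-N7 drops to a single bond, and C6-N8 drops to a single bond. No atom leaves either molecule. The formal charges on N7 and N3 are gone from the product. C9 and C6 are drawn as stereocentres there, each with a defined configuration.

Energies, geometries and harmonic frequencies alike come from B3LYP-D3(BJ)/def2-SVP, gas phase; the class is one in which two molecules become one; for both reaction energies the reactant side's energy is taken off the product side's: a difference between the separate, relaxed molecules of the two sides; each species counts as an ideal gas at 1 atm, 298.15 K. For this step the calculation gives a reaction energy of -19.6 kcal/mol in electronic energy and of -1.8 kcal/mol in free energy: its correction is +17.8 kcal/mol. The entropy term alone comes to +14.3 kcal/mol: the product is one molecule where two moved and turned freely, and that motion is now vibration; zero-point energy and thermal enthalpy make up the other +3.5 kcal/mol of the correction. For the 22,021 computed steps of whatever class in which two molecules become one, the largest with 28 non-hydrogen atoms, the median correction is +18.1 kcal/mol, four in five from +16.1 kcal/mol to +19.7 kcal/mol; for a similar step of a class not counted here: add 18.1 kcal/mol to its electronic reaction energy; margin 2.0 kcal/mol. That count is mostly of cycloadditions, though, and a whole class of any kind can lie outside its margin, often at about 15 kcal/mol. For the 68 steps counted in this class alone the correction has a median of +18.6 kcal/mol and spans +17.5 kcal/mol to +19.5 kcal/mol in four cases of five; this step lies inside that range. On a further step of the class the estimate of the reaction energy in free energy is its electronic reaction energy plus 18.6 kcal/mol, give or take 1.1 kcal/mol, that range's farthest reach from its median; what the margin covers is the correction's spread, not the error of a reaction energy. Worked on this step, the rule by the count of molecules gives -1.5 kcal/mol; computed: -1.8 kcal/mol; 0.3 kcal/mol apart, inside the count's margin of 2.0 kcal/mol. The class's rule, worked likewise: -19.6 kcal/mol plus 18.6 kcal/mol gives -1.0 kcal/mol, 0.8 kcal/mol from the computed -1.8 kcal/mol, inside the class's margin of 1.1 kcal/mol; here the coarser rule comes nearer.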